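`C/[CH:6]=[CH:1]/[CH:7]=[CH2:3].CNC(=O)[CH:5]=[CH2:2]`

Every member of this series carries its varied group on C6, one terminal carbon of a diene, and every member meets the same partner, `[CH2:2]=[CH:5]C(=O)NC`, in which C5 bears the amide group and C2 is a methylene end. The diene runs from C6 through C1 and C7 to C3, and its other end, C3, is a methylene end as well. The varied group therefore sits directly on a reacting atom, and the amide group sits on the atom that C6 bonds to. Two bonds form, C3-C2 and C6-C5, and the reacting atoms form a ring of six atoms at the transition state. C1-C6, C3-C7 and C2-C5 each drop to a single bond, and C7-C1 rises to a double bond. Only the group on C6 differs: `[CH2:3]=[CH:7]/[CH:1]=[CH:6]/C` has the methyl group, `C=C/C=C/[N+](=O)[O-]` the nitro group, `C=C/C=C/F` a fluorine atom and `C=C/C=C/C(F)(F)F` the trifluoromethyl group. The methyl and trifluoromethyl groups attach through carbon, the nitro group attaches through nitrogen and is drawn with formal charges, and the fluoro group is a single atom.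

From the structures one would expect the group on C6 to be felt directly at the transition state. The forecaster reasoned that the amide carbonyl would leave the alkene electron poor and that a richer diene would react faster. The methyl group should feed electron density into the diene and should give the lowest barrier. The fluoro group was expected to pull density through the bonds and return some through its lone pairs, which should leave it nearly neutral and just above methyl. The nitro group should work against the amide, but the forecaster reasoned that a very uneven transition state would offset part of the penalty. The trifluoromethyl group should withdraw through the bonds with no conjugation to compensate, and the forecaster argued that a large group pressing against C5 would make it the most costly. The barriers should therefore rise from methyl through fluoro and nitro to trifluoromethyl.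

For the calculation itself, what follows is electronic energy at ωB97M-V/def2-TZVP on geometries from B3LYP-D3(BJ)/def2-SVP in the gas phase wherever nothing else is named, with each barrier counted from the separated molecules. The blind forecast that the barriers would rise in the order the methyl member, the fluoro member, the nitro member and the trifluoromethyl member does not hold: in rising order of the barrier in electronic energy above the separated molecules at ωB97M-V/def2-TZVP//B3LYP-D3(BJ)/def2-SVP in the gas phase: the nitro member, 13.1 kcal/mol; the trifluoromethyl member, 15.3 kcal/mol; the fluoro member, 16.5 kcal/mol; the methyl member, 17.6 kcal/mol. The series covers a range of 4.5 kcal/mol between the lowest and the highest value of the barrier in electronic energy above the separated molecules at ωB97M-V/def2-TZVP//B3LYP-D3(BJ)/def2-SVP in the gas phase in the series.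

The reaction energies come next. In rising order of the reaction energy in electronic energy between the separate, relaxed molecules of the two sides at ωB97M-V/def2-TZVP//B3LYP-D3(BJ)/def2-SVP in the gas phase: the fluoro member, -48.6 kcal/mol, and the nitro member, -48.2 kcal/mol, about the same; the trifluoromethyl member, -46.1 kcal/mol; the methyl member, -44.1 kcal/mol. Does the reaction energy go along with the barrier here?

Among the four members, in four of the five pairs that differ in both, the lower barrier in electronic energy above the separated molecules at ωB97M-V/def2-TZVP//B3LYP-D3(BJ)/def2-SVP in the gas phase goes with the lower reaction energy between the separate, relaxed molecules of the two sides, in the other one with the higher; in one further pair the barrier differs though the reaction energy does not.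

Attention now turns to the transition states themselves. The bond orders are of Wiberg's kind, in the IAO basis and the charges are IAO charges, at B3LYP-D3(BJ)/def2-SVP. The transition state is early in all four members. Bond orders give the progress of the two new bonds in each member. C3-C2 stands at 44% of its change in bond order at the transition state of the methyl member, and C6-C5 stands at 27% of its change in bond order. C3-C2 stands at 44% of its change in bond order at the transition state of the nitro member, and C6-C5 stands at 25% of its change in bond order. C3-C2 stands at 41% of its change in bond order at the transition state of the fluoro member, and C6-C5 stands at 26% of its change in bond order. C3-C2 stands at 44% of its change in bond order at the transition state of the trifluoromethyl member, and C6-C5 stands at 28% of its change in bond order. The optimised structures have C6-C5 at 2.45 Å at the transition state of the methyl member and C6-C5 at 2.43 Å at the transition state of the nitro member. The other two members have C6-C5 at 2.41 Å at the transition state of the fluoro member and C6-C5 at 2.42 Å at the transition state of the trifluoromethyl member.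

The charges remain, beginning with the atom that bears the varied group. In rising order of the charge on C6 at the transition state: the trifluoromethyl member, -0.20 e; the nitro member, -0.11 e, and the methyl member, -0.09 e, about the same; the fluoro member, 0.16 e. Does the charge on C6 go along with the barrier here?

Among the four members, in three of the five pairs that differ in both, the lower barrier in electronic energy above the separated molecules at ωB97M-V/def2-TZVP//B3LYP-D3(BJ)/def2-SVP in the gas phase goes with the more negative charge on C6 at the transition state, in the other two with the more positive: the two do not go one way together; in one further pair the barrier differs though that charge does not.

The atom across the new bond is C5, the carbon that bears the amide group. In rising order of the charge on C5 at the transition state: the fluoro member, -0.21 e, and the methyl member, -0.21 e, about the same; the trifluoromethyl member, -0.18 e, and the nitro member, -0.16 e, about the same. Does the charge on C5 go along with the barrier here?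

Among the four members, in every pair that differs in both, the lower barrier in electronic energy above the separated molecules at ωB97M-V/def2-TZVP//B3LYP-D3(BJ)/def2-SVP in the gas phase goes with the less negative charge on C5 at the transition state; in two further pairs the barrier differs though that charge does not.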